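Can you take me through this ring step, from the atoms that change partners to the height of its barrier?

Gladly. Begin with the groups on the reacting atoms, in the reaction as drawn: `CCOC(=O)[C:7]1=[CH:2][CH:9]=[CH:1][C@@:6]1(C)[C:5](=O)OC>>CCOC(=O)[C@:7]1([C:5](=O)OC)[CH:2]=[CH:9][CH:1]=[C:6]1C`. As drawn, from left to right, this step is a [1,5]-sigmatropic shift of an acyl group around a cyclopentadiene ring.

Take the reactant slowly. Its ring has five carbons, C6, C7, C2, C9 and C1, in that order around the ring. C6 is the one saturated member of the ring. Besides its ring neighbours C1 and C7, it carries a methyl group and a methyl ester, and the ester is attached through its carbonyl carbon, C5. Directly bonded to C6 stands C7, which carries an ethyl ester and is one end of the double bond C7-C2. The second double bond of the ring is C9-C1, and the single bond C2-C9 joins the two double bonds. C1, C2 and C9 each bear one hydrogen.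

Now follow C5, the atom that changes its partner. C5-C6 breaks and C5-C7 forms, while C5 keeps both of its oxygens, so the methyl ester travels as one intact group. The ring answers in the same step: C7-C2 drops to a single bond, C9-C1 drops to a single bond, C2-C9 rises to a double bond, and C6-C1 rises to a double bond. The methyl group stays on C6 and the ethyl ester stays on C7. No bond to hydrogen changes, and the two molecules are isomers.

What is new in the product is C7, now the saturated ring carbon with both ester groups on it, and C6, now a doubly bonded ring carbon with the methyl group as its one substituent.

The geometries come from B3LYP-D3(BJ)/def2-SVP; the barriers, electronic energies in the gas phase, count from the reactant at its lowest located minimum. The barrier of this step: 33.3 kcal/mol at B3LYP/def2-SVP; 33.6 kcal/mol at B3LYP-D3(BJ)/def2-SVP; the move, +0.3 kcal/mol. The class's own record, 136 steps computed alike: a median move of +0.4 kcal/mol, eight of ten from -0.3 kcal/mol to +1.2 kcal/mol: this step lies inside that span. The class's median move, +0.4 kcal/mol, is small: what counts on a next step of this class computed alike is the allowance: the barrier at B3LYP/def2-SVP with the median added came within 0.8 kcal/mol of the barrier at B3LYP-D3(BJ)/def2-SVP in eight of ten or more of these steps. For this step the sum is 33.7 kcal/mol and the barrier at B3LYP-D3(BJ)/def2-SVP 33.6 kcal/mol: 0.1 kcal/mol apart, within the allowance; without the median added the miss is 0.3 kcal/mol; this step is one of the 136 steps counted.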